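Read off the drawing first: `[H]/[O+:1]=[C-:5]\C(C)(C=[CH2:3])NN>>CC1(NN)C=[CH:3][CH:5]1[OH:1]`. The reacting carbon C5 carries the hydroxyl oxygen O1 and has only one other neighbour, a carbon with four substituents. That neighbour also holds a methyl group, a hydrazino group and a vinyl group. C3 is the outer carbon of the vinyl group, and H3 is one of its hydrogens. In the product, C5 is bonded to both C3 and the former H3, so a four-membered ring with one double bond has closed. Two bonds form, C5-H3 and C5-C3, and one bond, C3-H3, breaks.

The forecaster pictured C5 as a carbene carbon that would insert into the bond between C3 and H3 in a three-centre fashion. It reasoned that the oxygen lone pair should tame this carbene and blunt its appetite for electrons. The forecaster argued that a vinylic bond to hydrogen would be harder to open than an aliphatic one, and that closing a small ring would add to the cost. The forecaster thought that the gain of two ordinary single bonds would keep the barrier moderate. It expected the hydrogen transfer to be the more advanced event at the saddle point, with the bond to hydrogen clearly stretched. The forecaster pictured the new carbon-carbon bond as still long and only partly made.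

Bond orders (Wiberg, IAO basis) and IAO charges are ours, at B3LYP-D3(BJ)/def2-SVP on the geometries of the RGD1 data set. The saddle point and the energies are that set's own: electronic energies at B3LYP-D3/TZVP in the gas phase, each side as the set optimised it. The set assigned the saddle point to this reaction with a trained classifier, and it reports no path followed from it at a DFT level.

How do the three reacting atoms sit at the saddle point? They form a ring of three, and the optimised structure has 1.22 Å for C5-H3 and 2.22 Å for C5-C3 and 1.46 Å for C3-H3 at the transition state. For the breaking bond, the forecast of 1.30 Å for C3-H3 came out 0.16 Å too short. The forecast of 2.05 Å for C5-C3 came out 0.17 Å too short.

How far has each bond come? The bond orders answer that: C5-H3 has made 66% of its change in bond order, and C5-C3 has made 49% of its change in bond order. On the comparison of the breaking bond with the ring-closing one, the forecast that C3-H3 would be further along than C5-C3 at the transition state holds: at the transition state, C3-H3 is further along than C5-C3; by the shares of their change, 67% for C3-H3 and 49% for C5-C3. The oxygen also takes part, with a C5-O1 bond order of 1.28. As to where the saddle point lies between the two sides, the saddle point is late.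

Now the energies. The calculation gives a barrier of 40.7 kcal/mol above the reactant. Regarding this height, the blind forecast of 22.0 kcal/mol for the barrier came out 18.7 kcal/mol too low. The two sides compare through a reaction energy that comes to -28.9 kcal/mol. Opening the ring again means facing a reverse barrier of 69.6 kcal/mol above the product.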